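`O=[C:2]([N:8]=[N+:5]=[N-:1])[C:7]1(C2CCC2)CC1>>[N:1]#[N:5].O=[C:2]=[N:8][C:7]1(C2CCC2)CC1`

`O=[C:2]([N:8]=[N+:5]=[N-:1])[C:7]1(c2cc(F)cc(F)c2)CC1>>[N:1]#[N:5].O=[C:2]=[N:8][C:7]1(c2cc(F)cc(F)c2)CC1`

The two reactions shown share their class: either one, taken from left to right as drawn, is a Curtius rearrangement.

Notes to self: the core of the change is identical in both reactions, so one account covers the two. The left-hand side is a single molecule, an acyl azide. C2 is the carbonyl carbon, and the azide chain N8, N5, N1 is bonded to it through N8. C2 is also bonded to C7, a carbon of a cyclopropane ring. The right-hand side is two molecules: dinitrogen, made of N1 and N5, and an isocyanate, where the oxygen, C2 and N8 form a chain of two double bonds and N8 is bonded to C7.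

New on the right-hand side: C7-N8 forms as a single bond. C2-N8 rises to a double bond. N5-N1, drawn double on the left-hand side, is drawn triple on the right-hand side. Gone from the left-hand side: C7-C2 and N8-N5 both break.

The one changed group is the substituent on C7: a cyclobutyl ring in the cyclobutyl member, a 3,5-difluorophenyl ring in the 3,5-difluorophenyl member. C7 is an atom whose bonds change, and the group sits directly on it on both sides. On the left-hand side C7 also holds C2; on the right-hand side it holds N8.

The reaction energies compared come from the single level B3LYP-D3(BJ)/def2-SVP, for the gas phase; structures are not part of the comparison: reactants and products are those of B3LYP-D3(BJ)/def2-SVP, and so are the harmonic frequencies; lower means further towards the negative; at 1.0 kcal/mol or less apart, two reaction energies are too close to call; one definition serves both members: right-hand side less left-hand side, taken between the separate, relaxed molecules of the two sides; in the free energies the temperature is 298.15 K and each molecule is an ideal gas at 1 atm; both reactions split one molecule into two; the entropy gained with the new free motion enters only the free energy, with a minus sign.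

For the reaction energy in electronic energy the calculation returns -41.9 kcal/mol for the cyclobutyl member and -40.6 kcal/mol for the 3,5-difluorophenyl member: a difference of 1.3 kcal/mol, and the cyclobutyl member lies lower.

The cyclobutyl member has a reaction energy of -55.3 kcal/mol in free energy, the 3,5-difluorophenyl member one of -54.7 kcal/mol: a difference of 0.6 kcal/mol, too close to call.

The difference, the 3,5-difluorophenyl member's reaction energy less the cyclobutyl member's, is what a formal exchange would cost or give: the 3,5-difluorophenyl member's reaction forwards together with the cyclobutyl member's backwards.

As the kind of energy changes, the cyclobutyl member's reaction energy shifts by -13.4 kcal/mol, the 3,5-difluorophenyl member's by -14.1 kcal/mol; that takes the difference from +1.3 kcal/mol to +0.6 kcal/mol: a change of 0.7 kcal/mol.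

In this class, where 297 pairs of 203 reactions are counted, this change of the kind of energy shifts a reaction energy by 12.7 kcal/mol and the difference within a pair by 0.4 kcal/mol, median sizes; in eight pairs out of ten the difference changes by at most 0.8 kcal/mol; of 148 pairs with a lower member in electronic energy, that member is still the lower in free energy in 126, the other one in none, and the call is too close in 22; this pair is part of that count.

In the case of one more pair from this class, carry the difference in electronic energy over unchanged; eight times out of ten the difference in free energy lies within 0.8 kcal/mol of that; the ranking is kept in 126 of 148 ranked pairs; one reaction energy alone shifts by 12.7 kcal/mol in the median, at least double the 0.4 kcal/mol of a difference; what is measured is the change of the kind of energy, not the error of the harmonic treatment.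

For this pair the rule is off by 0.7 kcal/mol, a miss within the 0.8 kcal/mol that covers eight pairs in ten; the ranking that can be given in electronic energy, with the cyclobutyl member lower, is too close to call in free energy.

How often such an estimate holds was counted on some computed cases of the class; for further cases it may hold less often.

B3LYP-D3(BJ)/def2-SVP puts the electronic reaction energies too high: on the same geometries ωB97M-V/def2-TZVP gives -50.1 kcal/mol for the cyclobutyl member and -49.8 kcal/mol for the 3,5-difluorophenyl member. By those values the two reaction energies are too close to rank.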